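What could the forecaster see? It had the drawn structures and the list of bonds that change, and it had no number of the calculation. The reaction as drawn is `C=[C:8]([NH:9][OH:6])[N:4](C)N>>C=[C:8]([OH:6])[NH:9][N:4](C)N`.

What can be read off those structures? C8 keeps its methylene end and stays bonded to N9 on both sides of the arrow. N4 keeps its methyl group and its amino group on both sides. The hydroxyl oxygen O6 sits on N9 in the reactant and on C8 in the product. Two bonds form, N4-N9 and C8-O6, and two break, N4-C8 and N9-O6. The reacting atoms make a ring of four atoms at the transition state.

How high should such a step be? The forecaster pictured a concerted four-center exchange of the dyotropic type. The forecaster reasoned that a stepwise ionic route would leave separated charges with nothing to stabilize them. The forecaster judged that a four-center exchange with two partial bonds on a small ring should be orbitally unfavorable. The forecaster inferred its figure for the barrier from that judgement.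

What should the ring look like at the top? The forecaster expected the N4-C8 bond to be stretched beyond its normal length and still uncleaved. It reasoned that the attack of O6 on C8 should trail the departure of N4 a little, and that C8-O6 should be the longer of the two.

Where on the path should the transition state stand? The forecaster reasoned that the weak nitrogen-oxygen bond and the lone pair on N4 should allow a fairly synchronous exchange. The forecaster pictured both pairs of bonds as partly made and partly broken, with the transition state in the middle of the path.

How high is the climb in the calculation? Here barriers are counted from the minimum at the reactant end of the path; unless something else is named they are given in electronic energy, in the gas phase, at ωB97M-V/def2-TZVP//B3LYP-D3(BJ)/def2-SVP. For this step it comes to a barrier of 97.1 kcal/mol in electronic energy above the minimum at the reactant end of the path at ωB97M-V/def2-TZVP//B3LYP-D3(BJ)/def2-SVP in the gas phase. The blind forecast of 42.0 kcal/mol for the barrier in electronic energy above the minimum at the reactant end of the path at ωB97M-V/def2-TZVP//B3LYP-D3(BJ)/def2-SVP in the gas phase was 55.1 kcal/mol too low.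

And the two ends of the path? Between reactant and product stands a -17.4 kcal/mol reaction energy in electronic energy between the minima at the two ends of the path at ωB97M-V/def2-TZVP//B3LYP-D3(BJ)/def2-SVP in the gas phase.

Now the geometry, beginning with the bond that ties N4 to C8. The path opens with N4-C8 at 1.41 Å at the reactant end of the path, and the optimised saddle point has N4-C8 at 1.77 Å at the transition state. The forecast of 1.85 Å for N4-C8 was 0.08 Å too long, which counts as a hit.

Next comes the new bond on C8. The saddle point has C8-O6 at 2.05 Å, and the path closes with C8-O6 at 1.36 Å at the product end of the path. The blind forecast of 1.95 Å for C8-O6 at the transition state was 0.10 Å too short, which counts as a hit.

What of the other two sides of the ring? The bond on N9 that breaks appears as N9-O6 at 1.41 Å at the reactant end of the path, then as N9-O6 at 2.07 Å at the transition state. The bond on N9 that forms appears as N4-N9 at 1.80 Å, then as N4-N9 at 1.40 Å at the product end of the path.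

How far have the four bonds come at the saddle point? The charges are IAO charges and the bond orders are of Wiberg's kind, in the IAO basis, at B3LYP-D3(BJ)/def2-SVP. For the pair that forms, the bond order of N4-N9 at the transition state, 0.55, is larger than that of C8-O6, 0.25. For the pair that breaks, the bond order of N9-O6 at the transition state, 0.29, is smaller than that of N4-C8, 0.49. Counted against each bond's own change, N4-N9 stands at 54% of its change in bond order at the transition state, and C8-O6 stands at 23% of its change in bond order. On the breaking side, N4-C8 stands at 56% of its change in bond order, and N9-O6 stands at 75% of its change in bond order.

What happens to the charge on the atoms of the new bond? O6 carries a charge of -0.44 e on O6 at the reactant end of the path and then a charge of -0.75 e on O6 at the transition state. C8 carries a charge of 0.20 e on C8 at the reactant end of the path and then a charge of 0.31 e on C8 at the transition state.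

How does the new bond on C8 stand beside the others? N4-N9 is further along than C8-O6 at the transition state, and at the transition state, N9-O6 is further along than C8-O6. At the transition state, C8-O6 is less advanced than N4-C8. Seen over the whole path, along the path N9-O6 changes before C8-O6, and along the path C8-O6 lags behind N4-C8.

Does the path divide? Along the path the bonds change in one stage.

Where, then, does the saddle point lie? Over the set of bonds, the four forming and breaking bonds have made 52% of their change in bond order on average at the transition state, and the calculation adds a synchronicity of 0.81 at the transition state. The blind forecast that the transition state would be central holds: the transition state is central.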